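What happens to the atoms in this step, and how far does its barrier depend on the kind of calculation?

Begin with the groups on the reacting atoms, as they are drawn here: `C/[C:9](N)=[C:4](/O)[C:7](=[O:6])[OH:8]>>C[C:9](N)([OH:8])[C:4](O)=[C:7]=[O:6]`. The bonds that change in this step: a carbon-oxygen bond forms, a carbon-oxygen bond breaks, a carbon-carbon single bond becomes a double bond and a carbon-carbon double bond becomes a single bond; the members of its class, steps that start from one molecule, drawn from two public data sets and recomputed here, share this pattern. The class takes in which changing bonds share an atom and leaves out all else in a structure; in size the members go up to 10 non-hydrogen atoms.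

In the reactant, a carbon-carbon double bond joins C9 and C4. C9 carries a methyl group and an amino group. C4 carries a hydroxyl group and also C7, the carbon of a carboxylic acid group, which holds O6 as its carbonyl oxygen and O8 as its hydroxyl oxygen. In the drawing, C7 and C4 stand between O8 and C9, and O8 is the atom that changes partners: C7-O8 breaks and C9-O8 forms. Along the carbon chain, C4-C9 drops to a single bond and C7-C4 rises to a double bond. At the saddle point, C9, C4, C7 and O8 form a ring of four atoms, and O6 lies outside it. The product is a ketene, with C4 and O6 on C7, and C9 is now a saturated carbon bearing amino, hydroxyl and methyl groups beside C4.

Electronic energies in the gas phase, barriers from the minimum at the reactant end of the path; both levels on geometries from B3LYP-D3(BJ)/def2-SVP. This step's barrier is 65.9 kcal/mol at M06-2X/def2-TZVP and 62.0 kcal/mol at ωB97M-V/def2-TZVP: it moves by -3.9 kcal/mol. Of its class 302 steps are computed alike: for them that move has a median of -3.6 kcal/mol, and eight of ten lie between -4.7 kcal/mol and -2.9 kcal/mol: this step lies inside that span. What carries over to a next step computed alike is the barrier at M06-2X/def2-TZVP plus the class's median, with an allowance of 1.1 kcal/mol, as an estimate of the barrier at ωB97M-V/def2-TZVP: the sum lay that near in eight of ten or more of the steps counted. Taken as it is, this step's barrier at M06-2X/def2-TZVP misses the one at ωB97M-V/def2-TZVP by 3.9 kcal/mol; with the median added it reads 62.3 kcal/mol and misses by 0.3 kcal/mol: within the allowance. This step is one of the 302 steps counted.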